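Question: in the step `CC(=O)OC[C:9](=[O:6])[N-:4][N+:2]#[C:7]c1ccccc1>>CC(=O)OC[c:9]1[o:6][c:7](-c2ccccc2)[n:2][n:4]1`, which bonds change, where does its barrier stand among steps of its class, and what is to be allowed for on a next step of that class?

The step drawn here, read from left to right, is a ring closure of an N-acyl nitrile imine to a 1,3,4-oxadiazole.

The reactant is the single molecule `CC(=O)OC[C:9](=[O:6])[N-:4][N+:2]#[C:7]c1ccccc1`. C9 is a carbonyl carbon: it carries O6 by a double bond, N4 by a single bond, and as its third substituent the methylene group of an acetoxymethyl arm, whose ester oxygen is bonded to that methylene. N4 bears the formal negative charge and has two neighbours, C9 and N2. N2 bears the formal positive charge and is joined to C7 by a triple bond as drawn. C7 carries a phenyl ring as its other substituent. Read along the molecule, O6, C9, N4, N2 and C7 form an open chain, with the carbonyl oxygen at one end and the phenyl-bearing carbon at the other. The two formal charges stand on neighbouring nitrogens, and the molecule as a whole is neutral.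

C7-O6 forms and joins the two ends of that chain. C9-O6 drops to a single bond. N4-C9 rises to a double bond. C7-N2 passes from the triple bond of the reactant to a double bond. The product `CC(=O)OC[c:9]1[n:4][n:2][c:7](-c2ccccc2)[o:6]1` has a new five-membered ring and carries no formal charges. In it, C9 bears O6, N4 and the acetoxymethyl arm, and C7 bears O6, N2 and the phenyl ring.

Electronic energies in the gas phase, barriers from the reactant at its lowest located minimum; both levels on geometries from B3LYP-D3(BJ)/def2-SVP.

Between B3LYP/def2-SVP and B3LYP-D3(BJ)/def2-SVP this step's barrier moves by -1.5 kcal/mol: from 8.6 kcal/mol to 7.1 kcal/mol.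

The 44 steps of its class computed alike show -1.2 kcal/mol in the median for that change, eight of ten between -1.3 kcal/mol and -0.9 kcal/mol: this step lies under the lower end of that span.

For a next step of this class computed alike: add the class's median to the barrier at B3LYP/def2-SVP and allow for 0.3 kcal/mol: so near the sum came to the barrier at B3LYP-D3(BJ)/def2-SVP in eight of ten or more of these steps.

Tried on this step: 7.4 kcal/mol expected, 7.1 kcal/mol found at B3LYP-D3(BJ)/def2-SVP: off by 0.3 kcal/mol, inside the allowance.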